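`C[C:3]#[N+:7][CH-:9][C:2](Oc1ccccc1)=[C:1](C)[CH3:4]>>C/[CH:3]=[N:7]/[CH:9]=[C:2](/Oc1ccccc1)[C:1](C)=[CH2:4]`

`C[C:3]#[N+:7][CH-:9][C:2](Cl)=[C:1](C)[CH3:4]>>C/[CH:3]=[N:7]/[CH:9]=[C:2](/Cl)[C:1](C)=[CH2:4]`

Read from left to right, both reactions drawn here are of one class: each is a [1,6] shift of hydrogen from a methyl group, cis to the dipole on the far carbon of the vinyl group, to the nitrile carbon of a C-vinyl nitrile ylide, giving a 2-azatriene.

The single change between the two structures is the group on C2: the phenoxy member has a phenoxy group there, bound through its oxygen atom, and the chloro member has a chlorine atom. All else in the two reactants is the same. Each reactant is a neutral molecule with formal charges on neighbouring atoms: N7 is positive, and C9, which bears one hydrogen, is negative. C3 carries a methyl group and is triply bonded to N7. C9 is joined to C2, and C2 is doubly bonded to C1. C1 bears two methyl groups, and C4 is the carbon of one of them.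

In both members one bond forms and one breaks: H4-C3 forms and H4-C4 breaks. C4-C1 rises to a double bond, C2-C9 rises to a double bond, and C1-C2 drops to a single bond. The varied group sits on neither C3 nor C4. C2, the atom that bears it, is next to C1, two bonds from C4 and three from C3, and the bond from the group to C2 stays intact. The products carry no formal charges: C3 holds the former H4 and a methyl group and is doubly bonded to N7, C4 is a methylene end, and C2 keeps its group.

Both media use one set of geometries, optimised in the gas phase; the numbers compared are electronic energies at B3LYP-D3(BJ)/def2-SVP; the zero of both barriers is the reactant at its lowest located minimum; gaps of 1.0 kcal/mol or less are left uncalled.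

The barriers in the gas phase are 13.4 kcal/mol for the phenoxy member and 12.0 kcal/mol for the chloro member; the chloro member's is the lower by 1.4 kcal/mol.

The phenoxy member's barrier stands at 14.0 kcal/mol and the chloro member's at 12.5 kcal/mol in a conductor-like polarizable continuum model of toluene: the two lie 1.5 kcal/mol apart, and the chloro member has the lower barrier.

The barriers move by +0.6 kcal/mol for the phenoxy member and by +0.5 kcal/mol for the chloro member between the gas phase and the conductor-like model of toluene; the gap between the two, counted as the chloro member's barrier less the phenoxy member's, changes from -1.4 kcal/mol to -1.5 kcal/mol, by 0.1 kcal/mol.

Taking the counted pairs of the class together, 162 pairs of 148 reactions, a barrier's move has a median size of 0.6 kcal/mol, a gap's move one of 0.1 kcal/mol, and eight of ten gaps move by no more than 0.3 kcal/mol; the order that is called in the gas phase, in 55 pairs, stands in the conductor-like model of toluene in 50, is turned round in none and is too close to call in 5; this pair is among those counted.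

Should a further pair of this class come up, the estimate of the gap in the conductor-like model of toluene is the gap in the gas phase, to within 0.3 kcal/mol in eight cases of ten; a barrier by itself moves by 0.6 kcal/mol in the median, at least twice as far as a gap (0.1 kcal/mol); none of these numbers says how accurate the continuum model is.

With 0.1 kcal/mol, the move of this pair's gap lies within the allowance of 0.3 kcal/mol; the chloro member has the lower barrier in the gas phase and in the conductor-like model of toluene alike: the order holds.

How often such an estimate holds was counted on some computed cases of the class; for further cases it may hold less often.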